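`C[c:4]1[cH:9][cH:8]c(=O)o[cH:2]1.Br[C:6]#[CH:1]>>C[C:4]1=[CH:9][C@H:8]2C(=O)O[C@@H:2]1[C:6](Br)=[CH:1]2`

`O=c1o[cH:2][c:4](C(F)(F)F)[cH:9][cH:8]1.Br[C:6]#[CH:1]>>O=C1O[C@@H:2]2[C:4](C(F)(F)F)=[CH:9][C@H:8]1[CH:1]=[C:6]2Br`

Each of the two reactions drawn here, read from left to right, is a Diels-Alder reaction of a 2-pyrone with an alkyne.

In both the methyl member and the trifluoromethyl member, the alkyne partner is the same bromoacetylene, with bromine on C6 and hydrogen on C1. The other partner is a pyrone, a lactone ring that runs from the carbonyl carbon through C8, C9, C4 and C2 to the ring oxygen. Its diene unit spans C8 to C2, with double bonds drawn at C8-C9 and C4-C2. Two bonds form: C8-C1 joins the hydrogen-bearing alkyne carbon to the ring carbon beside the carbonyl, and C2-C6 joins the bromine-bearing alkyne carbon to the ring carbon beside the ring oxygen. No bond breaks as drawn. C9-C4 rises to a double bond, C8-C9 and C4-C2 each drop to a single bond, and the triple bond C1-C6 becomes a double bond. The one group that is changed stands on C4: methyl in the methyl member, trifluoromethyl in the trifluoromethyl member. C4 forms neither new bond; it stands next to C2, which does, and C9 separates it from C8. Each product is a bridged bicyclic lactone with C2 and C8 as bridgeheads, linked by the lactone's carbonyl and oxygen, by C9-C4 with the varied group, and by C1-C6 with the bromine.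

All barriers here come from one level, B3LYP-D3(BJ)/def2-SVP, in the gas phase; a gap is called only where it is larger than 1.0 kcal/mol; both members' barriers are counted from the separated molecules; no structure is optimised anew for the other kind of energy: geometries and harmonic frequencies are those of B3LYP-D3(BJ)/def2-SVP; for the free energies every molecule counts as an ideal gas at 1 atm and 298.15 K; the free energy, unlike the electronic energy, counts that two separate molecules give up free motion to reach one saddle point.

The methyl member's barrier stands at 17.9 kcal/mol and the trifluoromethyl member's at 18.3 kcal/mol in electronic energy; at 0.4 kcal/mol apart the two are too close to call.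

The barriers in free energy are 28.9 kcal/mol for the methyl member and 30.2 kcal/mol for the trifluoromethyl member: the methyl member has the lower one, by 1.3 kcal/mol.

The change from electronic energy to free energy moves the methyl member's barrier by +11.0 kcal/mol and the trifluoromethyl member's by +11.9 kcal/mol: the gap (the trifluoromethyl member's barrier less the methyl member's) goes from +0.4 kcal/mol to +1.3 kcal/mol and so moves by 0.9 kcal/mol.

For the 533 pairs counted in this class, which 315 reactions make up, a barrier's move has a median size of 13.3 kcal/mol, a gap's move one of 0.6 kcal/mol, and eight of ten gaps move by no more than 1.9 kcal/mol; 344 of the pairs have a gap that is called in electronic energy: in free energy the order is kept in 265 of these, turned round in 4 and too close to call in 75; the count holds this pair too.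

For a further pair of this class, the estimate of the gap in free energy is the gap in electronic energy, to within 1.9 kcal/mol in eight cases of ten; the barriers themselves move at least twice as far: 13.3 kcal/mol in the median against 0.6 kcal/mol; the 1.9 kcal/mol comes from the spread of the gaps' moves and holds nothing of the error of the harmonic treatment.

The gap of this pair moves by 0.9 kcal/mol, which lies within the 1.9 kcal/mol of eight in ten; and an order that cannot be called in electronic energy is called in free energy: the lower barrier is the methyl member's.

How often such an estimate holds was counted on some computed cases of the class; for further cases it may hold less often.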